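Look at the two molecules as drawn before anything else. Partner A is `[O-:6][N+:8]#[C:3]Br`, which bears C3, O6 and N8, and partner B is `[CH2:5]=[C:9](Br)C(=O)OC`, which bears C5 and C9. In partner A a bromine sits on C3, and the chain runs from C3 through N8, which carries the formal positive charge, to O6, which carries the formal negative one. In partner B the atom C5 is a plain methylene end, while C9 carries both a bromine and the methyl ester group.

What has to happen? C3-C5 forms and O6-C9 forms, so a ring closes. The product `COC(=O)[C@:9]1(Br)[CH2:5][C:3](Br)=[N:8][O:6]1` is a ring of five atoms, with the ester group and one bromine on the carbon next to the ring oxygen. The reacting atoms C3, N8, O6, C9 and C5 form a ring of five atoms at the transition state as well.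

Now the open questions. The two ends of partner B carry very different groups. Do the two new bonds close evenly? How far apart are the atoms at the saddle point? The optimised structure has 2.18 Å for C3-C5 and 2.52 Å for O6-C9 at the transition state. For comparison, the ring once closed shows C3-C5 measuring 1.50 Å at the product end of the path and O6-C9 measuring 1.40 Å.

Lengths of different kinds of bond are awkward to compare directly, and you want a common scale. A word on terms: by bond order is meant the Wiberg bond order in the IAO basis, by charge the IAO charge, at B3LYP-D3(BJ)/def2-SVP. On that scale the bond order of O6-C9 at the transition state, 0.14, is smaller than that of C3-C5, 0.30. And what does the motion through the saddle point look like? In the calculation C3-C5 makes up 75% of the stretching of the two forming bonds in the imaginary mode. Is there a resting point between the two closures? You find that the path runs in one stage, and along the path O6-C9 lags behind C3-C5.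

Where between the two ends does this structure lie? By the computed bond orders, the two forming bonds have made 22% of their change in bond order on average at the transition state, and the transition state is early.

Only now do you ask about energy, and a convention comes with it: the level is ωB97M-V/def2-TZVP//B3LYP-D3(BJ)/def2-SVP in the gas phase and the energies are given in electronic energy, unless something else is named; a barrier is counted from the complex of the two partners. How high is the climb? The calculation finds a barrier of 13.1 kcal/mol in electronic energy above the complex of the two partners at ωB97M-V/def2-TZVP//B3LYP-D3(BJ)/def2-SVP in the gas phase. And where does the step end? The closed ring comes with a reaction energy of -52.6 kcal/mol in electronic energy between the minima at the two ends of the path at ωB97M-V/def2-TZVP//B3LYP-D3(BJ)/def2-SVP in the gas phase.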